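`C[C:5](=[O:2])[O:3][C@@H:4](c1cccc(C(F)(F)F)c1)[CH3:6]`

How high is the barrier of this step, when one saddle point can carry several different numbers?

Look at the ring of six reacting atoms, H6, C6, C4, O3, C5 and O2, in the reaction as drawn: `C[C:5](=[O:2])[O:3][C@@H:4](c1cccc(C(F)(F)F)c1)[CH3:6]>>C[C:5]([OH:2])=[O:3].FC(F)(F)c1cccc([CH:4]=[CH2:6])c1`. Walk round that ring and you can read off the changes. H6 is bonded to C6 on the left of the arrow and to O2 on the right, so H6-C6 breaks and H6-O2 forms. C4-O3 breaks as well, and the ester splits into two molecules. C6-C4 rises to a double bond. On the other side of the ring, O3-C5 rises to a double bond and C5-O2 drops to a single bond, so the two oxygens trade roles on C5. The benzene ring and its trifluoromethyl group stand outside the six atoms. The ester `CC(=O)O[C@H](C)c1cccc(C(F)(F)F)c1` gives `CC(=O)O` and `C=Cc1cccc(C(F)(F)F)c1`.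

The step drawn here, read from left to right, is an ester pyrolysis (syn elimination of an acid from a carboxylic or carbonic ester).

What, then, is open? How high does the saddle point stand above the ester? Does that height stay one number from one kind of energy to the next? And does it stay one number when the level of theory changes at fixed geometries?

Before any number, we need terms: the level is ωB97M-V/def2-TZVP//B3LYP-D3(BJ)/def2-SVP in the gas phase, the energies are given in electronic energy and a barrier is counted from the reactant at its lowest located minimum, unless something else is named. In the calculation, the starting value is a barrier of 50.8 kcal/mol at ωB97M-V/def2-TZVP//B3LYP-D3(BJ)/def2-SVP in the gas phase, in electronic energy, above the reactant at its lowest located minimum.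

That value is one rung of a ladder of energies, and we take the rungs in order. The next rung brings a barrier of 46.8 kcal/mol at ωB97M-V/def2-TZVP//B3LYP-D3(BJ)/def2-SVP in the gas phase, in electronic energy with zero-point energy, above the reactant at its lowest located minimum. The one after it brings a barrier of 46.5 kcal/mol at ωB97M-V/def2-TZVP//B3LYP-D3(BJ)/def2-SVP in the gas phase, in enthalpy, above the reactant at its lowest located minimum.

The free energy of activation is the difference in free energy between the saddle point and the starting molecule, the quantity that enters the rate of a step. For this ester the calculation finds a barrier of 48.1 kcal/mol at ωB97M-V/def2-TZVP//B3LYP-D3(BJ)/def2-SVP in the gas phase, in free energy (harmonic, 1 atm), above the reactant at its lowest located minimum. Handle the vibrational modes another way and the figure becomes a barrier of 47.6 kcal/mol at ωB97M-V/def2-TZVP//B3LYP-D3(BJ)/def2-SVP in the gas phase, in free energy (low modes after Grimme, 1 atm), above the reactant at its lowest located minimum. Change the standard state too, and these two figures become a barrier of 48.1 kcal/mol at ωB97M-V/def2-TZVP//B3LYP-D3(BJ)/def2-SVP in the gas phase, in free energy (harmonic, 1 M), above the reactant at its lowest located minimum and a barrier of 47.6 kcal/mol at ωB97M-V/def2-TZVP//B3LYP-D3(BJ)/def2-SVP in the gas phase, in free energy (low modes after Grimme, 1 M), above the reactant at its lowest located minimum.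

Now turn from the kind of energy to the level of theory, at one set of geometries. The barrier in electronic energy above the reactant at its lowest located minimum in the gas phase, always with the saddle point and the minima on both sides as optimised at B3LYP-D3(BJ)/def2-SVP, comes to 44.3 kcal/mol at B3LYP-D3(BJ)/def2-SVP, 48.3 kcal/mol at B3LYP/6-31G(d), 47.0 kcal/mol at PBE0-D3(BJ)/def2-TZVP, 50.9 kcal/mol at ωB97X-D/def2-SVP and 50.8 kcal/mol at ωB97M-V/def2-TZVP.

Set each of these against the level that optimised the geometries. From B3LYP-D3(BJ)/def2-SVP to B3LYP/6-31G(d)//B3LYP-D3(BJ)/def2-SVP the barrier, counted from the reactant at its lowest located minimum, rises by 4.0 kcal/mol; both barriers are in electronic energy in the gas phase. Next, from B3LYP-D3(BJ)/def2-SVP to PBE0-D3(BJ)/def2-TZVP//B3LYP-D3(BJ)/def2-SVP the barrier, counted from the reactant at its lowest located minimum, rises by 2.7 kcal/mol; both barriers are in electronic energy in the gas phase. Last, from B3LYP-D3(BJ)/def2-SVP to ωB97X-D/def2-SVP//B3LYP-D3(BJ)/def2-SVP the barrier, counted from the reactant at its lowest located minimum, rises by 6.6 kcal/mol; both barriers are in electronic energy in the gas phase.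

Where does the step lead? The path shows a reaction energy of 7.6 kcal/mol at B3LYP-D3(BJ)/def2-SVP in the gas phase, in electronic energy, between the minima at the two ends of the path. The step shows a reaction energy of 9.1 kcal/mol at ωB97M-V/def2-TZVP//B3LYP-D3(BJ)/def2-SVP in the gas phase, in electronic energy, between the minima at the two ends of the path.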